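`C[Si](C)(C)C[C@H:1]1[CH:3]=[CH:9][CH2:2][N:4]=[N:5]1`

C1 bears one hydrogen and a trimethylsilylmethyl group, and C2, bonded to N4, bears two hydrogens: `C[Si](C)(C)C[C@H:1]1[CH:3]=[CH:9][CH2:2][N:4]=[N:5]1>>C[Si](C)(C)C/[CH:1]=[CH:3]/[CH:9]=[CH2:2].[N:4]#[N:5]`. The step drawn here, read from left to right, is a retro-Diels-Alder loss of dinitrogen from a 3,6-dihydropyridazine to a diene.

What is each molecule? The reactant holds a six-membered ring of four carbons and two nitrogens. N4 and N5 share a double bond, and C3 and C9 share another. One product is the diene, a chain running C1, C3, C9, C2. The other product is dinitrogen, made up of N4 and N5.

Which bonds change? C1-N5 breaks, and C2-N4 breaks. C1-C3 rises to a double bond, and C9-C2 rises to a double bond. C3-C9 drops to a single bond. N4-N5 rises to a triple bond.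

What do C1 and C2 become? C1 is a stereocentre in the reactant and an alkene carbon in the diene, with its silylmethyl carbon drawn trans to C9 across C1-C3. C2 becomes the methylene end of the diene.

The structures are the gas-phase ones throughout, and a solvent model is laid on them in single-point calculations; barriers are heights above the reactant at its lowest located minimum; all barriers rest on electronic energies from B3LYP-D3(BJ)/def2-SVP. From a conductor-like polarizable continuum model of acetonitrile to the SMD (solvation model based on density) continuum model of acetonitrile this step's barrier goes from 9.0 kcal/mol to 9.7 kcal/mol: the change of model shifts the barrier by +0.7 kcal/mol. In the class as counted, 345 steps, the shift of the barrier has +0.7 kcal/mol as its median and +0.5 kcal/mol to +0.9 kcal/mol as the span of eight in ten; this step, itself counted, lies within that span. With a further step of the class in view, the estimate of the barrier in the SMD model of acetonitrile is the value in the conductor-like model of acetonitrile plus 0.7 kcal/mol, the margin being 0.2 kcal/mol, the farthest that the span runs from its median; what the margin covers is the shift's spread among the counted steps, not a model's error. For the step at hand, 9.0 kcal/mol plus 0.7 kcal/mol gives 9.7 kcal/mol, the very value computed in the SMD model of acetonitrile, to the tenth; without the 0.7 kcal/mol of the rule the gap is 0.7 kcal/mol.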